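Bonds to make and break, read off `COc1cccc([C:8]2=[C:9](C)[CH2:4][S@@:7](=O)[O:3][CH2:1]2)c1>>COc1cccc([C:8]([C:9](C)=[CH2:4])=[CH2:1])c1.O=[S:7]=[O:3]`: C4-S7 and C1-O3 break, C4-C9, C8-C1 and O3-S7 each rise to a double bond, and C9-C8 drops to a single bond. As drawn, from left to right, this step is a retro-hetero-Diels-Alder loss of sulfur dioxide from a sultine to a diene. The starting ring has six atoms; going round it, they are C1, O3, S7, C4, C9 and C8. C1 and C4 are both methylene carbons, with C1 tied to O3 and C4 tied to S7. S7 is a stereocentre and carries one exocyclic doubly bound oxygen besides its ring neighbours O3 and C4. C9-C8 is the one carbon-carbon double bond of that ring. C8 bears an aryl ring with a methoxy group meta to the point of attachment, and C9 bears a methyl group. C4-S7 and C1-O3 are the two ring bonds flanking O3-S7, so their loss takes S7 and O3 out as one unit. No bond forms between atoms that start unbonded: each bond gained here is a link already present in the ring, now of double order. At the saddle point the reacting atoms form a ring of six atoms, exo. New in the open-chain product: C1 and C4 are terminal methylene ends, doubly bound to C8 and C9, and those two inner carbons keep the aryl ring and the methyl group. S7 now bears two oxygens and no carbon, and its stereocentre is gone. Geometries from B3LYP-D3(BJ)/def2-SVP; on them electronic energies in the gas phase, barriers from the reactant at its lowest located minimum. Between B3LYP/def2-SVP and B3LYP-D3(BJ)/def2-SVP this step's barrier moves by -0.3 kcal/mol: from 21.8 kcal/mol to 21.5 kcal/mol. Eight of ten of the 105 steps of its class computed alike show a move between -2.0 kcal/mol and +0.1 kcal/mol, with a median of -0.6 kcal/mol: this step lies inside that span. The barrier at B3LYP/def2-SVP with the class's median added came within 1.4 kcal/mol of the barrier at B3LYP-D3(BJ)/def2-SVP in eight of ten or more of these steps: allow for as much on a next step of the class. For this step too the sum came within the allowance: 21.2 kcal/mol, 0.3 kcal/mol from its barrier at B3LYP-D3(BJ)/def2-SVP; taken as it is, the barrier at B3LYP/def2-SVP misses that at B3LYP-D3(BJ)/def2-SVP by 0.3 kcal/mol; this step is one of the 105 steps counted.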